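`CC(=O)c1ccc([C@H:1]2[CH:6]=[CH:9][CH2:3][O:4][S@@:8]2=O)cc1>>CC(=O)c1ccc(/[CH:1]=[CH:6]/[CH:9]=[CH2:3])cc1.O=[S:8]=[O:4]`

`COC[C@@H:1]1[CH:6]=[CH:9][CH2:3][O:4][S@:8]1=O>>COC/[CH:1]=[CH:6]/[CH:9]=[CH2:3].O=[S:8]=[O:4]`

The two reactions drawn here belong to one class: read from left to right, each is a retro-hetero-Diels-Alder loss of sulfur dioxide from a sultine to a diene.

The 4-acetylphenyl member and the methoxymethyl member share one core: a six-membered ring that runs C1, C6, C9, C3, O4, S8 and back to C1. C6 and C9 are joined by the ring's carbon-carbon double bond, C3 is a methylene carbon bonded to O4, and S8 bears O4, C1 and an oxygen outside the ring. C1 carries one hydrogen and the substituent. Two bonds of the ring break, C1-S8 and C3-O4, and no bond forms between atoms that were unbonded. In the carbon chain, C1-C6 rises to a double bond, C9-C3 rises to a double bond, and C6-C9 drops to a single bond. O4-S8 rises to a double bond, and S8 with its two oxygens makes up the sulfur dioxide. The one change between the two reactions is the group on C1, an atom that gives up its bond to S8. In the 4-acetylphenyl member, C1 is bonded directly to a benzene ring, and the acetyl group stands on the ring carbon opposite that attachment. In the methoxymethyl member, C1 is bonded to a methylene carbon, which carries the methoxy oxygen. Each reaction gives sulfur dioxide and a diene with a methylene end at C3 and the group on C1 at its other end, with the C1-C6 double bond drawn trans.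

All barriers here are electronic energies from one level, B3LYP-D3(BJ)/def2-SVP; gaps of 1.0 kcal/mol or less are left uncalled; the zero of both barriers is the reactant at its lowest located minimum; the geometries come from the gas phase for both media.

The 4-acetylphenyl member's barrier stands at 17.3 kcal/mol and the methoxymethyl member's at 20.7 kcal/mol in the gas phase: the two lie 3.4 kcal/mol apart, and the 4-acetylphenyl member has the lower barrier.

In a conductor-like polarizable continuum model of toluene the barrier is 17.6 kcal/mol for the 4-acetylphenyl member and 20.6 kcal/mol for the methoxymethyl member; the gap is 3.0 kcal/mol, and the lower barrier is the 4-acetylphenyl member's.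

Set against the gas phase, the conductor-like model of toluene moves the 4-acetylphenyl member's barrier by +0.3 kcal/mol and the methoxymethyl member's by -0.1 kcal/mol: the gap (the methoxymethyl member's barrier less the 4-acetylphenyl member's) goes from +3.4 kcal/mol to +3.0 kcal/mol and so moves by 0.4 kcal/mol.

Among 240 counted pairs that 221 reactions of the class form, 0.3 kcal/mol is the median size of a barrier's move and 0.2 kcal/mol that of a gap's; eight of ten gaps move by 0.4 kcal/mol or less; of the 117 pairs whose gap is called in the gas phase, the order in the conductor-like model of toluene is the same in 112, the reverse in none and too close to call in 5; the count takes in this pair too.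

Where a further pair of the class comes in, the gap in the conductor-like model of toluene is estimated as the gap in the gas phase, plus or minus 0.4 kcal/mol in eight cases of ten; a barrier by itself moves by 0.3 kcal/mol in the median, more than a gap (0.2 kcal/mol) but less than twice as far; the 0.4 kcal/mol comes from the spread of the gaps' moves and says nothing of the error of the continuum model.

For this pair the gap's move is 0.4 kcal/mol: within the 0.4 kcal/mol that covers eight cases of ten; the pair's order holds: the 4-acetylphenyl member has the lower barrier in the gas phase and in the conductor-like model of toluene.

How often such an estimate holds was counted on some computed cases of the class; for further cases it may hold less often.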